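The question is which bonds change in `C[n:4]1[n:1][n:9][c:3](CC2CCCC2)[n:2]1>>C[N-:4][N+:2]#[C:3]CC1CCCC1.[N:1]#[N:9]`, and what the calculation gives for this step and for a further step of its class.

The step drawn here, read from left to right, is a loss of dinitrogen from a 2-substituted tetrazole to a nitrile imine.

C3-N9 and N4-N1 are the two bonds that break, and no bond joins a new pair of atoms. The reactant, `C[n:4]1[n:1][n:9][c:3](CC2CCCC2)[n:2]1`, is a five-membered ring of four nitrogens and one carbon. Within it, N4 is bonded to N1 and N2, N1 to N9, and both N9 and N2 to C3. None of the ring atoms carries a hydrogen. A methyl group stands on N4, and C3 carries a methylene group that links it to a cyclopentane ring. The reactant has no formal charges. On the product side the nitrogen ring is gone. N1 and N9 make up dinitrogen, `[N:1]#[N:9]`, with N1-N9 drawn as a triple bond and no formal charges. Apart from its cyclopentane ring, the other product, `C[N-:4][N+:2]#[C:3]CC1CCCC1`, is an open chain. In it, N4 carries a formal negative charge and has the methyl carbon and N2 as neighbours. N2 carries a formal positive charge, and C3-N2 is drawn as a triple bond. C3 has two neighbours, N2 and the methylene carbon.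

One set of geometries, optimised at B3LYP-D3(BJ)/def2-SVP, serves both levels; all energies are electronic energies in the gas phase; reaction energies are differences between the separate, relaxed molecules of the two sides.

For this step the calculation gives a reaction energy of 23.8 kcal/mol at M06-2X/def2-TZVP and of 27.3 kcal/mol at ωB97M-V/def2-TZVP; that is a shift of +3.5 kcal/mol.

Over 274 counted steps of this class, the shift has its median at +3.6 kcal/mol; +3.0 kcal/mol to +5.4 kcal/mol holds eight of ten; this step is among those counted and lies inside that span.

Given a further step of the class, the estimate of the reaction energy at ωB97M-V/def2-TZVP is the value at M06-2X/def2-TZVP plus 3.6 kcal/mol, allowing 1.8 kcal/mol (how far that span reaches from its median); it is the shift's spread that the margin measures: how near either level comes to the true value is another matter.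

For this step the rule yields 23.8 kcal/mol plus 3.6 kcal/mol, that is 27.4 kcal/mol, where ωB97M-V/def2-TZVP gives 27.3 kcal/mol, 0.1 kcal/mol away, inside the margin.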